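A: Take the two reactants as drawn, `[CH2:9]=[CH:8]/[CH:2]=[CH:5]\[CH:7]=[C:6]=O` and `[CH2:9]=[CH:8]/[CH:2]=[CH:5]\[C:7](=[C:6]=[O:10])c1ncco1`. C6 is the ketene carbon and bears the oxygen. Its neighbour C7 carries hydrogen in one member and an oxazol-2-yl ring in the other. The rest of the chain runs through C5, C2 and C8 and ends in the methylene carbon C9.

B: Which bonds have to change in both?

A: C6-C9 forms and closes the ring. C6-C7, C5-C2 and C8-C9 each drop to a single bond, while C7-C5 and C2-C8 each rise to a double bond. The products are `O=C1C=CC=CC1` and `O=C1CC=CC=C1c1ncco1`.

B: Then the varied group stands next to one end of the new bond. What was expected of it from the structures alone?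

A: The forecaster reasoned that negative charge would gather on the oxygen and on C7 while C9 closes on C6. It pictured C7 at the transition state as an enolate-like carbon. The forecaster judged that the oxazol-2-yl ring would accept that charge. It argued that the ring would stabilize the transition state more than the ketene reactant. The forecaster concluded that the oxazol-2-yl member would have the lower barrier by a stated gap. Unless something else is named, an energy here is an electronic energy at ωB97M-V/def2-TZVP on geometries from B3LYP-D3(BJ)/def2-SVP in the gas phase, and a barrier is counted from the reactant at its lowest located minimum. The blind forecast that the oxazol-2-yl member would have the lower barrier holds: the barrier in electronic energy above the reactant at its lowest located minimum at ωB97M-V/def2-TZVP//B3LYP-D3(BJ)/def2-SVP in the gas phase for the hydrogen member, 13.8 kcal/mol, is higher than that for the oxazol-2-yl member, 11.5 kcal/mol. As for the size of the gap, the blind forecast of 1.5 kcal/mol for the gap by which the oxazol-2-yl member would lie below the other, both barriers taken in electronic energy above the reactant at its lowest located minimum at ωB97M-V/def2-TZVP//B3LYP-D3(BJ)/def2-SVP in the gas phase, came out 0.8 kcal/mol too small, which counts as a hit.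

B: Give me the step from one member to the other as a single figure.

A: The barrier in electronic energy above the reactant at its lowest located minimum at ωB97M-V/def2-TZVP//B3LYP-D3(BJ)/def2-SVP in the gas phase of the oxazol-2-yl member lies 2.3 kcal/mol below that of the hydrogen member.

B: Now the transition states. The new bond ends at C6, beside the varied group. How far has C6-C9 come in each?

A: The bond orders are of Wiberg's kind, in the IAO basis, at B3LYP-D3(BJ)/def2-SVP. The share of its change in bond order that C6-C9 has made at the transition state of the hydrogen member, 27%, and that at the transition state of the oxazol-2-yl member, 26%, are about the same. Along the path, the transition state is early in both members.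

B: Where does the step end for each member?

A: Setting each closed ring against its open reactant, the reaction energy in electronic energy between the separate, relaxed molecules of the two sides at ωB97M-V/def2-TZVP//B3LYP-D3(BJ)/def2-SVP in the gas phase for the hydrogen member, -26.1 kcal/mol, and that for the oxazol-2-yl member, -26.9 kcal/mol, are about the same.

B: And the barriers with the functional behind the geometries?

A: The barrier in electronic energy above the reactant at its lowest located minimum at B3LYP-D3(BJ)/def2-SVP in the gas phase for the oxazol-2-yl member, 9.0 kcal/mol, is lower than that for the hydrogen member, 11.3 kcal/mol.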